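`C[C:9](C)=[S+:2][O-:7].CC(C)C[C:6]#[CH:8]`

Take the ring of five reacting atoms, C9, S2, O7, C8 and C6, and find them in the reaction as drawn: `C[C:9](C)=[S+:2][O-:7].CC(C)C[C:6]#[CH:8]>>CC(C)C[C:6]1=[CH:8][O:7][S:2][C:9]1(C)C`. As drawn, from left to right, this step is a 1,3-dipolar cycloaddition of a sulfine (a thiocarbonyl oxide) to an alkyne. What do you have on the left? The sulfine `C[C:9](C)=[S+:2][O-:7]` stands there: C9 carries two methyl groups and a double bond to S2, S2 bears a positive charge, and O7, attached to S2, bears a negative one. Beside it is the alkyne `[CH:8]#[C:6]CC(C)C`, and its two triple-bonded carbons differ: C8 is the terminal carbon with its hydrogen, and C6 carries an isobutyl group. And on the right? You find one molecule, `CC(C)C[C:6]1=[CH:8][O:7][S:2][C:9]1(C)C`, a five-membered ring with no formal charge on any atom. Which bonds are new? There are two. C9-C6 forms, joining the carbon with the two methyl groups to the carbon with the isobutyl group. O7-C8 forms, joining the oxygen to the hydrogen-bearing end of the alkyne. Which bonds are gone? As drawn, no atom loses a partner outright. C9-S2 drops to a single bond, and C6-C8 drops to a double bond. The class is one in which two molecules become one; the level is B3LYP-D3(BJ)/def2-SVP in the gas phase, for geometries and harmonic frequencies too; a reaction energy here is the product side's energy less the reactant side's, taken between the separate, relaxed molecules of the two sides. This step's reaction energy is -56.4 kcal/mol in electronic energy and -51.8 kcal/mol with zero-point energy: a correction of +4.6 kcal/mol. The correction is a change in zero-point energy, the energy that every vibration keeps even at absolute zero: two molecules end as one, so free motion has turned into further vibrations, and the product side holds more zero-point energy. Leaving the class aside and counting all 22,029 computed steps in which two molecules become one, none larger than 28 non-hydrogen atoms, the corrections centre on a median of +4.5 kcal/mol, with four in five between +3.4 kcal/mol and +5.6 kcal/mol; so a step of no known class is estimated by its electronic reaction energy plus 4.5 kcal/mol, with 1.1 kcal/mol as the margin. That count is mostly of cycloadditions, though, and a whole class of any kind can lie outside its margin. Narrowed to this class (679 counted steps) the median correction is +4.3 kcal/mol and four in five fall between +3.8 kcal/mol and +4.8 kcal/mol; this step's own correction lies inside that range. On a further step of the class the estimate of the reaction energy with zero-point energy is its electronic reaction energy plus 4.3 kcal/mol, give or take 0.5 kcal/mol, that range's farthest reach from its median; both margins are on the correction between the two kinds of energy, neither on the level's own error. Worked on this step, the rule by the count of molecules gives -51.9 kcal/mol; computed: -51.8 kcal/mol; 0.1 kcal/mol apart, inside the count's margin of 1.1 kcal/mol. With the class known, -56.4 kcal/mol plus 4.3 kcal/mol comes to -52.1 kcal/mol, which leaves 0.3 kcal/mol to the computed -51.8 kcal/mol, inside the class's margin of 0.5 kcal/mol; of the two the rule by the count of molecules lands nearer. A basis as small as def2-SVP describes oxidised sulfur poorly. B3LYP-D3(BJ)/def2-SVP puts this step's electronic reaction energy too low: on the same geometries ωB97M-V/def2-TZVP gives -44.9 kcal/mol.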